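I look at what is drawn: `C=C/[CH:5]=[N+:2](/C)[O-:9].C/[CH:1]=[CH:6]/C=O>>C=C[C@@H:5]1[N:2](C)[O:9][C@H:6](C=O)[C@H:1]1C`. A vinyl group sits on C5. N2 carries a methyl group and a positive charge, and O9 carries the negative charge. On the other partner, C1 bears a methyl group and C6 bears a formyl group. I commit to the bonds. C5-C1 forms. O9-C6 forms. C5-N2 drops to a single bond, and C1-C6 drops to a single bond too. The product ring has five atoms: C5, N2, O9, C6 and C1.

The step drawn here, read from left to right, is a 1,3-dipolar cycloaddition of a nitrone to an alkene.

What would the structures lead me to expect? The forecaster reasoned that conjugation with the vinyl group would be lost at C5 and that this would raise the barrier slightly. It expected the aldehyde to activate the alkene. The forecaster judged that O9 bonding to C6 would be a poor electronic match. The forecaster thought the methyl group on C1 and the regiochemistry would both push the barrier up. For the overall energy, the forecaster argued that two pi bonds would become two sigma bonds and that the step should run downhill. It expected the lost conjugation and the weak nitrogen-oxygen bond left in the ring to temper that.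

I need an energy now. What follows is electronic energy at ωB97M-V/def2-TZVP on geometries from B3LYP-D3(BJ)/def2-SVP in the gas phase, with each barrier counted from the separated molecules, wherever nothing else is named. This step's numbers are for its exo transition state. The calculation gives a 16.2 kcal/mol barrier at ωB97M-V/def2-TZVP//B3LYP-D3(BJ)/def2-SVP in the gas phase, in electronic energy, above the separated molecules. The blind forecast of 16.5 kcal/mol for the barrier in electronic energy above the separated molecules at ωB97M-V/def2-TZVP//B3LYP-D3(BJ)/def2-SVP in the gas phase was 0.3 kcal/mol too high, which counts as a hit.

That is one number for one saddle point, and I now change the kind of energy. I add zero-point energy and arrive at a 17.7 kcal/mol barrier at ωB97M-V/def2-TZVP//B3LYP-D3(BJ)/def2-SVP in the gas phase, in electronic energy with zero-point energy, above the separated molecules. Enthalpy comes next, with a 17.0 kcal/mol barrier at ωB97M-V/def2-TZVP//B3LYP-D3(BJ)/def2-SVP in the gas phase, in enthalpy, above the separated molecules.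

The free energy of activation is the free energy of the saddle point minus that of the separated molecules. I write down a 31.0 kcal/mol barrier at ωB97M-V/def2-TZVP//B3LYP-D3(BJ)/def2-SVP in the gas phase, in free energy (harmonic, 1 atm), above the separated molecules. I change the treatment of the low modes and have a 31.3 kcal/mol barrier at ωB97M-V/def2-TZVP//B3LYP-D3(BJ)/def2-SVP in the gas phase, in free energy (low modes after Grimme, 1 atm), above the separated molecules. I change the standard state and have a 29.1 kcal/mol barrier at ωB97M-V/def2-TZVP//B3LYP-D3(BJ)/def2-SVP in the gas phase, in free energy (harmonic, 1 M), above the separated molecules. With both changes I reach a 29.4 kcal/mol barrier at ωB97M-V/def2-TZVP//B3LYP-D3(BJ)/def2-SVP in the gas phase, in free energy (low modes after Grimme, 1 M), above the separated molecules.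

Now I keep the geometries and change the level. One set of structures, the saddle point and the minima on both sides as optimised at B3LYP-D3(BJ)/def2-SVP, gives a barrier in electronic energy above the separated molecules in the gas phase of 11.4 kcal/mol at B3LYP-D3(BJ)/def2-SVP, 17.9 kcal/mol at B3LYP-D3(BJ)/def2-TZVP, 12.1 kcal/mol at M06-2X/6-31G(d), 18.4 kcal/mol at ωB97X-D/def2-TZVP and 16.2 kcal/mol at ωB97M-V/def2-TZVP. I check each against the level of the geometry. Keeping the functional, going from B3LYP-D3(BJ)/def2-SVP to B3LYP-D3(BJ)/def2-TZVP//B3LYP-D3(BJ)/def2-SVP, in electronic energy in the gas phase, raises the barrier, counted from the separated molecules, by 6.5 kcal/mol. With another functional, going from B3LYP-D3(BJ)/def2-SVP to ωB97X-D/def2-TZVP//B3LYP-D3(BJ)/def2-SVP, in electronic energy in the gas phase, raises the barrier, counted from the separated molecules, by 7.0 kcal/mol. Then there is the remaining pair: going from B3LYP-D3(BJ)/def2-SVP to M06-2X/6-31G(d)//B3LYP-D3(BJ)/def2-SVP, in electronic energy in the gas phase, moves the barrier, counted from the separated molecules, by 0.7 kcal/mol: the two values count as about the same.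

Where does the step lead? The path ends with a reaction energy of -12.8 kcal/mol at B3LYP-D3(BJ)/def2-SVP in the gas phase, in electronic energy, between the minima at the two ends of the path. The same path has a reaction energy of -23.0 kcal/mol at ωB97M-V/def2-TZVP//B3LYP-D3(BJ)/def2-SVP in the gas phase, in electronic energy, between the minima at the two ends of the path. The separated species show a reaction energy of -27.7 kcal/mol at ωB97M-V/def2-TZVP//B3LYP-D3(BJ)/def2-SVP in the gas phase, in electronic energy, between the separate, relaxed molecules of the two sides. The blind forecast of -27.0 kcal/mol for the reaction energy in electronic energy between the separate, relaxed molecules of the two sides at ωB97M-V/def2-TZVP//B3LYP-D3(BJ)/def2-SVP in the gas phase was 0.7 kcal/mol too high, which counts as a hit.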